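Groups on the reacting atoms, read off `CC(=O)[C:9]#[N+:5][O-:8].C/[N:4]=[CH:2]/CC(F)(F)F>>CC(=O)[C:9]1=[N:5][O:8][C@@H:2](CC(F)(F)F)[N:4]1C`: an acetyl group on C9, a methyl group on N4, and on C2 one hydrogen plus a methylene carrying the trifluoromethyl group. The step drawn here, read from left to right, is a 1,3-dipolar cycloaddition of a nitrile oxide to an imine.

The nitrile oxide is `CC(=O)[C:9]#[N+:5][O-:8]`: C9 is triple-bonded to N5, N5 is single-bonded to O8, and the formal charges are plus on N5 and minus on O8. C9 has no hydrogen: its remaining bond goes to the carbonyl carbon of the acetyl group. The imine is `C/[N:4]=[CH:2]/CC(F)(F)F`: N4 is double-bonded to C2, and neither atom carries a formal charge. N4 has the methyl group as its one substituent. C2 has the hydrogen and the trifluoroethyl chain, with the three fluorines on the carbon two bonds out from C2.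

Five atoms react: C9, N5 and O8 from one molecule, N4 and C2 from the other. Two bonds form, C9-N4 and O8-C2: the carbon end of the nitrile oxide takes the imine nitrogen, and the oxygen end takes the imine carbon. C9-N5 drops to a double bond and N4-C2 drops to a single bond. N5-O8 is drawn single on both sides of the arrow. The acetyl carbonyl, the methyl group on N4 and the trifluoroethyl chain are drawn unchanged.

The product is `CC(=O)[C:9]1=[N:5][O:8][C@@H:2](CC(F)(F)F)[N:4]1C`: a new ring closes through C9, N5, O8, C2 and N4, and the formal charges are gone. N4 now bears three single bonds, to C9, C2 and the methyl group, and C2 is a stereocentre, drawn as one configuration, bearing O8, N4, the hydrogen and the trifluoroethyl chain.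

B3LYP-D3(BJ)/def2-SVP, gas phase, for energies, geometries and harmonic frequencies alike; in this class two molecules meet at the saddle point, and both barriers count from the separated molecules. Vibrations keep half a quantum each even at absolute zero: the zero-point energy; its change on the way to the saddle point goes into the barrier. In electronic energy 4.2 kcal/mol, with zero-point energy 5.3 kcal/mol: this reaction's correction comes to +1.1 kcal/mol. Four in five of 57 counted reactions of the class show a correction from +0.5 kcal/mol to +1.4 kcal/mol, median +0.8 kcal/mol. A margin of 0.6 kcal/mol around the electronic barrier plus 0.8 kcal/mol took in at least four in five of these reactions: keep it for a further reaction. 4.2 kcal/mol plus 0.8 kcal/mol makes 5.0 kcal/mol; computed: 5.3 kcal/mol; the gap, 0.3 kcal/mol, lies inside the margin.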